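Which bonds have to be made and which broken, and between which labelled atoms? Read them off the reaction as drawn: `C/[N+:7]([CH2-:2])=[CH:10]/[C:3](C)=[O:4].CC[C:6]#[CH:5]>>CC[C:6]1=[CH:5][CH2:2][N:7](C)[C@@H:10]1[C:3](C)=[O:4]`. As drawn, from left to right, this step is a 1,3-dipolar cycloaddition of an azomethine ylide to an alkyne. Two bonds form, C10-C6 and C2-C5, and none breaks. What do they start from? The ylide `C/[N+:7]([CH2-:2])=[CH:10]/[C:3](C)=[O:4]` has a positive formal charge on N7, which carries a methyl group and is double-bonded to C10. The third neighbour of N7 is C2, a methylene end with a negative formal charge. C10 bears one hydrogen and an acetyl group, whose carbonyl is C3 and O4. The alkyne `CC[C:6]#[CH:5]` has the triple bond C6-C5: C5 is the terminal carbon with one hydrogen, and C6 bears an ethyl group. Which end of the alkyne goes to which end of the ylide? As drawn, the ethyl-bearing C6 joins the acetyl-bearing C10, and C5 joins the methylene C2. In the product `CC[C:6]1=[CH:5][CH2:2][N:7](C)[C@@H:10]1[C:3](C)=[O:4]` the new ring has five members, N7, C2, C5, C6 and C10; C6-C5 is now a double bond, N7-C10 is a single bond, N7 is a neutral amine nitrogen, and C10 is a stereocentre. Barriers from the separated molecules, in electronic energy, in the gas phase, on geometries optimised at B3LYP-D3(BJ)/def2-SVP. Between B3LYP/def2-SVP and B3LYP-D3(BJ)/def2-SVP this step's barrier moves by -8.4 kcal/mol: from 12.0 kcal/mol to 3.6 kcal/mol. Of its class 49 steps are computed alike: for them that move has a median of -7.8 kcal/mol, and eight of ten lie between -9.4 kcal/mol and -6.9 kcal/mol: this step lies inside that span. The rule to carry over to a next step of this class computed alike: barrier at B3LYP/def2-SVP plus the class's median gives the barrier at B3LYP-D3(BJ)/def2-SVP, within 1.6 kcal/mol for eight of ten or more of the steps counted. Taken as it is, this step's barrier at B3LYP/def2-SVP misses the one at B3LYP-D3(BJ)/def2-SVP by 8.4 kcal/mol; once the median is added the distance is 0.6 kcal/mol (the sum: 4.2 kcal/mol): within the allowance. This step is not among the 49 steps counted.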